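Pencils down for a moment, and read this reaction slowly with me: `C=C1CC[C@H]2[C@](C)(CO)CCC[C@]2(C)[C@H]1C[C@@]12O[C@@H]1[C@@H]([OH:3])C(CO)=CC2=O.Cn1cc[n+:1]([C:5](C)=O)c1.C[C:4](=O)[O-:7]>>C=C1CC[C@H]2[C@](C)(CO)CCC[C@]2(C)[C@H]1C[C@@]12O[C@@H]1[C@@H]([O:3][C:5](C)=O)C(CO)=CC2=O.C[C:4](=O)[OH:7].Cn1cc[n:1]c1`.

The forecaster pictured one transition state, with a near-tetrahedral C5 sitting between the incoming oxygen and the leaving nitrogen. The forecaster had the structures, the changing bonds, the method and what was asked, and no number. What should that picture mean for the barrier? The forecaster reasoned that the reactants would lie as a tight ion pair, with strong electrostatic attraction lowering their energy. The forecaster judged the acetyl methylimidazolium a very strong electrophile, and it reasoned that the ring would be an excellent leaving group because it would depart neutral. The forecaster thought the epoxide oxygen would make O3 slightly less nucleophilic and its proton slightly more acidic. The forecaster inferred one figure for the barrier from these effects.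

And what would you draw for the geometry? The forecaster argued that acetate would be a strong base. It reasoned that proton transfer should be well advanced once O3 bonded to C5. The forecaster expected H3 to sit closer to O7 than to O3, in a slightly stretched hydroxyl bond of the new acid. The forecaster thought the C5-N1 bond would be long and weak in the cation, so it expected that bond to stretch substantially as alkoxide character developed on O3. The forecaster pictured a partly expelled leaving group at that centre.

Now go back to the drawing, and keep your eye on the atoms. In the substrate O3 carries H3, in the acetyl methylimidazolium C5 is bonded to N1, and the acetate bears its negative charge on O7. In the products O3-C5 and H3-O7 are new bonds, while C5-N1 and O3-H3 are lost. In kind, the step is an acyl transfer from an acyl imidazolium ion to an alcohol, with a carboxylate taking the proton.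

So what does the calculation say? The energies and coordinates were produced by OrbMol v2 (a neural network potential). The potential was fitted to ωB97M-V with def2-TZVPD. The electronic energies were corrected by a small network trained on similar steps at the potential's target DFT level. For everything that comes now, barriers are counted from the reactant-side minimum, as gas-phase electronic energy; at the start of the path the molecules lie together as a single complex. For the step as a whole, the calculation gives a -22.8 kcal/mol reaction energy from start to end of the path, where the products stay together as one complex. And how high is the climb? You are looking at a barrier that comes to 3.4 kcal/mol. The blind guess of 12.0 kcal/mol for the barrier came out 8.6 kcal/mol too high. One conformer and arrangement of the partners was followed, and a lower one is not ruled out.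

Now look inside the saddle point. Bond orders are Wiberg values, from GFN2-xTB. Where is H3? The computed structures have O3-H3 of length 1.03 Å at the path's reactant end and O3-H3 at 1.33 Å at the transition state. You can set beside these an O3-H3 bond order of 0.27 and an H3-O7 bond order of 0.57. Turn to the acetate oxygen O7, and you find H3-O7 of length 0.98 Å at the product end and H3-O7 at 1.11 Å in the transition state. The forecast of 1.10 Å for H3-O7 ended up 0.01 Å too short.

What about the attacking oxygen? Here you have an O3-C5 distance of 1.36 Å at the path's product end and O3-C5 at 2.16 Å at the saddle. Its bond to the acetyl carbon shows an O3-C5 bond order of 0.21. Inside the acetate you can read a C4-O7 bond order of 1.29.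

Finally, what of the leaving nitrogen? Its bond to the acetyl carbon shows a C5-N1 bond order of 0.87. Your two lengths for that bond are C5-N1 at 1.47 Å at the reactant end and C5-N1 at 1.49 Å at the transition state. The forecast of 1.75 Å for C5-N1 turned out 0.26 Å too long. Electronic energies hold no zero-point energy, while a hydrogen moves in this step. A hydrogen bond that is not drawn joins a hydroxyl hydrogen that stays on its atom to a carbonyl oxygen (one bond from C5) at the end. The path ends with the imidazole off the carbon, and a shallow adduct in between cannot be ruled out at the reference level.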